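Two bonds have to be made in `CCc1cccc([C:3]#[N+:4][S-:8])c1.C[CH:5]=[CH2:1]>>CCc1cccc([C:3]2=[N:4][S:8][CH2:1][C@@H:5]2C)c1`: C3-C5 and S8-C1. As drawn, no bond breaks. C5-C1 drops to a single bond. C3-N4, drawn triple on the left, is drawn double on the right. As drawn, from left to right, this step is a 1,3-dipolar cycloaddition of a nitrile sulfide to an alkene.

The species `CCc1cccc([C:3]#[N+:4][S-:8])c1` is a benzene ring with two substituents in a meta relation: an ethyl group and the chain of three atoms C3, N4 and S8. C3 is bonded to the ring, N4 carries a formal positive charge and S8 a formal negative charge. In `[CH2:1]=[CH:5]C`, the alkene, C5 bears the methyl group and C1 is the methylene end. The drawing pairs the ends of the three-atom chain with the two alkene carbons: C3 meets C5, the carbon with the methyl group, and S8 meets C1. N4 forms no new bond and stays between C3 and S8. The product `CCc1cccc([C:3]2=[N:4][S:8][CH2:1][C@@H:5]2C)c1` holds a five-membered ring containing one nitrogen and one sulfur. It is drawn with no formal charges. The aryl ring stays on C3 and the methyl group on C5, and these two ring atoms are neighbours. C5 is the one stereocentre drawn.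

The energy profile comes next. Throughout, energies are given in electronic energy at B3LYP-D3(BJ)/def2-SVP in the gas phase, unless something else is named, and a barrier is counted from the complex of the two partners. Bond orders are Wiberg bond orders in the IAO basis.

Along the path, the atom pairs to watch are C3 with C5 and S8 with C1. At 24% of the stretch of the path in which the bonds change the electronic energy at B3LYP-D3(BJ)/def2-SVP in the gas phase is 12.2 kcal/mol above the complex of the two partners, with C3-C5 at 2.46 Å (bond order 0.14), S8-C1 at 2.82 Å (0.15). Where on this path does the transition state lie? The transition state lies at 38% of the stretch of the path in which the bonds change. Judged by how far the bond changes have come, the transition state is early. How high is the barrier? The calculation gives a barrier in electronic energy above the complex of the two partners at B3LYP-D3(BJ)/def2-SVP in the gas phase that comes to 13.8 kcal/mol. Beside it stands a barrier in electronic energy above the complex of the two partners at ωB97M-V/def2-TZVP//B3LYP-D3(BJ)/def2-SVP in the gas phase that comes to 16.4 kcal/mol. The path runs in one stage.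

How far have C3-C5 and S8-C1 come toward the close of the stretch in which the bonds change? At 96% of the stretch of the path in which the bonds change the electronic energy at B3LYP-D3(BJ)/def2-SVP in the gas phase is 23.0 kcal/mol below the complex of the two partners, with C3-C5 at 1.60 Å (bond order 0.94), S8-C1 at 2.14 Å (0.88). At 96% of that stretch the path is not yet at its end: the energy there lies 13.0 kcal/mol above the minimum at the product end of the path. The whole path carries a reaction energy of -36.0 kcal/mol in electronic energy between the minima at the two ends of the path at B3LYP-D3(BJ)/def2-SVP in the gas phase. This step's reaction energy is better taken from ωB97M-V/def2-TZVP, which on the same geometries gives -45.6 kcal/mol.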